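What does it cost to move one hydrogen atom between the two molecules on our board? Let us write the step down and read it slowly: `Cc1ccc2oc(=O)n(CC(=O)NNC(=S)N[CH2:7]C)c2c1.O=C1c2ccccc2C(=O)[N:9]1[O:8]>>Cc1ccc2oc(=O)n(CC(=O)NNC(=S)N[CH:7]C)c2c1.O=C1c2ccccc2C(=O)[N:9]1[OH:8]`. The reaction is a hydrogen atom transfer to the phthalimide N-oxyl radical.

Look at the substrate. C7 is the methylene carbon of the ethyl group: it carries a methyl group, H7, a second hydrogen, and a nitrogen bonded to the thiocarbonyl carbon. In the phthalimide oxyl, O8 is bonded to N9 alone, and N9 stands between two carbonyl carbons. Reading across the arrow, H7-O8 forms and C7-H7 breaks. On the right, C7 carries one hydrogen, and the former H7 is bonded to O8.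

This gives us two open questions about geometry. How long are the two bonds to H7 at the saddle point? And how does N9-O8 respond when O8 gains a hydrogen?

Take H7 to begin with. The transition state has lengths of 1.27 Å for H7-O8 and 1.29 Å for C7-H7. For scale, the reactant side has C7-H7 at 1.09 Å in the path's first minimum, and the product side has H7-O8 measuring 0.98 Å at the product end.

Now for the neighbouring bond. On the reactant side we find N9-O8 of length 1.25 Å at the start of the path. The transition state shows N9-O8 measuring 1.32 Å at the saddle point, and the product side shows N9-O8 of length 1.36 Å at the product end.

We can turn to the energies: the measure is gas-phase free energy (low modes treated after Grimme, at 298 K and 1 atm), from the partners' complex. The geometries and energies were obtained with OrbMol v2, a neural network potential. The potential aims to copy ωB97M-V with def2-TZVPD. The electronic energies were corrected by a small network trained on related steps at the potential's target DFT level.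

So back to our opening question: how high does the barrier lie? The calculation gives a 16.9 kcal/mol barrier. And where do the products lie? Computed, the step closes with an energy of reaction of 9.1 kcal/mol from start to end of the path, the products staying together as one complex. The start is one located arrangement of the partners, in one conformer, which need not be the lowest. A hydrogen bond that is not drawn joins a hydrogen on nitrogen that stays on its atom to a carbonyl oxygen (two bonds from N9) at the saddle point and at the end. A hydrogen bond that is not drawn joins a hydrogen on nitrogen of the substrate that stays on its atom to O8 at the start. Thermal terms come from the uncorrected potential.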